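Bonds first, so I can find this again: in `C[C:1]([CH3:10])=[C:4](C)[N-:2][N+:5]#[C:6]c1ccncc1>>C[C:1](=[CH2:10])/[C:4](C)=[N:2]\[N:5]=[CH:6]\c1ccncc1`, H10-C10 has to break and H10-C6 has to form. As drawn, from left to right, this step is a [1,6] shift of hydrogen from a methyl group, cis to the dipole on the far carbon of the vinyl group, to the nitrile carbon of an N-vinyl nitrile imine, giving an azine. This shift is one of two rival steps of this nitrile imine, and this calculation does not show it to beat the other, ring closure to a 4H-pyrazole.

Reading the left side: C10 is a methyl carbon on C1, and C1 is double-bonded to C4. C4 carries a methyl group and N2. N2 has the formal minus charge, N5 has the formal plus charge, and N5 is triply bonded to C6, which holds the pyridine ring. On the right the formal charges are gone and the former H10 sits on C6. C10-C1 rises to a double bond, C4-N2 rises to a double bond, and C1-C4 drops to a single bond. N5-C6 is drawn triple on the left and double on the right.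

How high is the saddle point above the reactant? And how many different numbers can be quoted for that one saddle point, once the kind of energy and the method change?

Convention for these notes: here the level is ωB97M-V/def2-TZVP//B3LYP-D3(BJ)/def2-SVP in the gas phase, energies are told in electronic energy and a barrier is measured from the reactant at its lowest located minimum, save where something else is named. The climb comes out as a barrier of 23.8 kcal/mol at ωB97M-V/def2-TZVP//B3LYP-D3(BJ)/def2-SVP in the gas phase, in electronic energy, above the reactant at its lowest located minimum.

Now up the ladder of energy kinds. The first rung is a barrier of 21.2 kcal/mol at ωB97M-V/def2-TZVP//B3LYP-D3(BJ)/def2-SVP in the gas phase, in electronic energy with zero-point energy, above the reactant at its lowest located minimum. The second rung is a barrier of 20.2 kcal/mol at ωB97M-V/def2-TZVP//B3LYP-D3(BJ)/def2-SVP in the gas phase, in enthalpy, above the reactant at its lowest located minimum. Definition for later: the enthalpy of activation is the enthalpy of the saddle point minus that of the reactant, meaning the electronic difference plus the zero-point and thermal corrections and the pressure-volume term. The third rung is a barrier of 23.5 kcal/mol at ωB97M-V/def2-TZVP//B3LYP-D3(BJ)/def2-SVP in the gas phase, in free energy (harmonic, 1 atm), above the reactant at its lowest located minimum. Swapping in the other treatment of the low modes gives a barrier of 22.6 kcal/mol at ωB97M-V/def2-TZVP//B3LYP-D3(BJ)/def2-SVP in the gas phase, in free energy (low modes after Grimme, 1 atm), above the reactant at its lowest located minimum. Then comes the standard state, where the harmonic case stands at a barrier of 23.5 kcal/mol at ωB97M-V/def2-TZVP//B3LYP-D3(BJ)/def2-SVP in the gas phase, in free energy (harmonic, 1 M), above the reactant at its lowest located minimum. The low-mode case stands at a barrier of 22.6 kcal/mol at ωB97M-V/def2-TZVP//B3LYP-D3(BJ)/def2-SVP in the gas phase, in free energy (low modes after Grimme, 1 M), above the reactant at its lowest located minimum.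

Next, hold the structures still and swap the method. Keeping the structures of the saddle point and of the minima on both sides as B3LYP-D3(BJ)/def2-SVP gave them, the barrier in electronic energy above the reactant at its lowest located minimum in the gas phase is 24.0 kcal/mol at B3LYP-D3(BJ)/def2-SVP, 25.3 kcal/mol at B3LYP/6-31G(d), 25.7 kcal/mol at M06-2X/6-31G(d), 24.2 kcal/mol at ωB97X-D/def2-TZVP and 23.8 kcal/mol at ωB97M-V/def2-TZVP. Against the geometry's own level, in electronic energy in the gas phase, the change from B3LYP-D3(BJ)/def2-SVP to B3LYP/6-31G(d)//B3LYP-D3(BJ)/def2-SVP raises the barrier, counted from the reactant at its lowest located minimum, by 1.3 kcal/mol. For the second method, in electronic energy in the gas phase, the change from B3LYP-D3(BJ)/def2-SVP to M06-2X/6-31G(d)//B3LYP-D3(BJ)/def2-SVP raises the barrier, counted from the reactant at its lowest located minimum, by 1.7 kcal/mol. For the third method, in electronic energy in the gas phase, the change from B3LYP-D3(BJ)/def2-SVP to ωB97X-D/def2-TZVP//B3LYP-D3(BJ)/def2-SVP moves the barrier, counted from the reactant at its lowest located minimum, by 0.2 kcal/mol: the two values count as about the same.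

Where does the step lead?

The azine lies at a reaction energy of -32.2 kcal/mol at ωB97M-V/def2-TZVP//B3LYP-D3(BJ)/def2-SVP in the gas phase, in electronic energy, between the minima at the two ends of the path.

The path shows a reaction energy of -24.8 kcal/mol at B3LYP-D3(BJ)/def2-SVP in the gas phase, in electronic energy, between the minima at the two ends of the path.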